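`C=C[N:6]=[N+:8]=[N-:5].C/[CH:1]=[CH:3]/[N+](=O)[O-]`

The one position that varies in this case is the group on N6, the substituted end of an azide, and four groups are tried there: vinyl, methyl, ethyl and methoxymethyl. The azides are, in that order, `C=CN=[N+]=[N-]`, `CN=[N+]=[N-]`, `CCN=[N+]=[N-]` and `COCN=[N+]=[N-]`. The other partner stays the same throughout: `C/[CH:1]=[CH:3]/[N+](=O)[O-]`, an alkene with a methyl group on C1 and a nitro group on C3.

The vinyl member can serve as the drawn example: `C=C[N:6]=[N+:8]=[N-:5].C/[CH:1]=[CH:3]/[N+](=O)[O-]>>C=C[N:6]1[N:8]=[N:5][C@H:3]([N+](=O)[O-])[C@H:1]1C`. Reading that equation, the three nitrogens of the azide run N6, N8, N5, with N8 in the middle, and the two alkene carbons are C1 and C3. Two bonds form in all four members, N6-C1 and N5-C3. Each end of the azide thus reaches across to one end of the alkene, and the product contains a ring of five atoms: N6, N8, N5, C3 and C1. C1-C3, double in the alkene, drops to a single bond, and so does N6-N8, drawn double in the azide. Nothing leaves; every atom of both partners is found again in the product.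

What differs sits directly on N6, one of the four atoms that take up a new bond. N5 carries no group in any member, and C1 and C3 carry the same groups in all four. In every member the atom attached to N6 is a carbon, and the members divide by what that carbon carries. In the vinyl member it is part of a carbon-carbon double bond, and that double bond is still drawn in the product, attached through the same carbon to N6. In the other three members this carbon bears single bonds alone. Among those three, the methyl member has three hydrogens on it, while the ethyl and methoxymethyl members have a methylene group on N6. That methylene group carries a methyl group in the ethyl member and a methoxy oxygen in the methoxymethyl member. This oxygen is the one atom of the varied group that is neither carbon nor hydrogen, and a single carbon separates it from N6.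

Three questions stand open. How high is the barrier for each group? Does the reaction energy change from member to member along with it? And how far, and how evenly, have N6-C1 and N5-C3 come at the transition state?

For the energies that follow, the level is ωB97M-V/def2-TZVP//B3LYP-D3(BJ)/def2-SVP in the gas phase, the energies are given in electronic energy and a barrier is counted from the separated molecules, unless something else is named. Take the pair that differ in what the carbon on N6 carries: the barrier in electronic energy above the separated molecules at ωB97M-V/def2-TZVP//B3LYP-D3(BJ)/def2-SVP in the gas phase for the vinyl member, 18.0 kcal/mol, is higher than that for the methyl member, 15.2 kcal/mol. Then the two members with a methylene group on N6: the barrier in electronic energy above the separated molecules at ωB97M-V/def2-TZVP//B3LYP-D3(BJ)/def2-SVP in the gas phase for the ethyl member, 14.6 kcal/mol, is lower than that for the methoxymethyl member, 15.9 kcal/mol. Over all four, the calculation arrives at a range of 3.4 kcal/mol between the lowest and the highest value of the barrier in electronic energy above the separated molecules at ωB97M-V/def2-TZVP//B3LYP-D3(BJ)/def2-SVP in the gas phase in the series.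

The next quantity is the reaction energy. Every member closes the same ring from the same alkene, and the group on N6 is again the one point of variation. How do the four members line up on this measure? In rising order of the reaction energy in electronic energy between the separate, relaxed molecules of the two sides at ωB97M-V/def2-TZVP//B3LYP-D3(BJ)/def2-SVP in the gas phase: the methoxymethyl member, -30.9 kcal/mol; the vinyl member, -29.7 kcal/mol, and the ethyl member, -29.3 kcal/mol, and the methyl member, -29.2 kcal/mol, about the same.

The remaining questions concern the bonds themselves. For what comes now, bond orders are Wiberg bond orders in the IAO basis, at B3LYP-D3(BJ)/def2-SVP. Where on the path does the transition state lie? The transition state is early in all four members. How far have the forming bonds come, taken as a pair? For the vinyl and methyl members, the two forming bonds have made 35% of their change in bond order on average at the transition state of the vinyl member, and the two forming bonds have made 36% of their change in bond order on average at the transition state of the methyl member. For the two members with a methylene group on N6, the two forming bonds have made 36% of their change in bond order on average at the transition state of the ethyl member, and the two forming bonds have made 36% of their change in bond order on average at the transition state of the methoxymethyl member.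

Each average stands for two separate bonds, one at the substituted nitrogen and one at N5, and the values behind it deserve a look. N6-C1 stands at 39% of its change in bond order at the transition state of the vinyl member, and N5-C3 stands at 32% of its change in bond order. In the methyl case, N6-C1 stands at 42% of its change in bond order at the transition state of the methyl member, and N5-C3 stands at 30% of its change in bond order. The ethyl group gives a pair of its own: N6-C1 stands at 43% of its change in bond order at the transition state of the ethyl member, and N5-C3 stands at 30% of its change in bond order. With the methoxy oxygen in the group, N6-C1 stands at 41% of its change in bond order at the transition state of the methoxymethyl member, and N5-C3 stands at 31% of its change in bond order.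

How evenly do the two bonds change, expressed as one figure for each member? The calculation assigns a synchronicity of 0.90 at the transition state of the vinyl member, beside a synchronicity of 0.83 at the transition state of the methyl member. The two members with a methylene group on N6 carry a synchronicity of 0.83 at the transition state of the ethyl member and a synchronicity of 0.85 at the transition state of the methoxymethyl member.

Last comes a distance. N5-C3 joins the azide end that bears no group to the alkene carbon that bears the nitro group. What separates these two atoms at the saddle point? The optimised structures have N5-C3 measuring 2.21 Å at the transition state of the vinyl member and N5-C3 measuring 2.25 Å at the transition state of the methyl member, and alongside them stand N5-C3 measuring 2.25 Å at the transition state of the ethyl member and N5-C3 measuring 2.23 Å at the transition state of the methoxymethyl member.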